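In `c1n[cH:2][n:3][n:6][cH:4]1.COc1ccccc1C[C:8]#[CH:9]>>COc1ccccc1C[c:8]1[cH:4]cn[cH:2][cH:9]1.[N:6]#[N:3]`, the new bonds C4-C8 and C2-C9 form, and C4-N6 and N3-C2 break. The six-membered ring of `c1[cH:4][n:6][n:3][cH:2]n1` holds three nitrogen atoms, and the six-membered ring of `COc1ccccc1C[c:8]1[cH:4]cn[cH:2][cH:9]1` holds one. Atoms N3 and N6 leave the ring as `N#N`. The alkyne `[CH:9]#[C:8]Cc1ccccc1OC` supplies C8 and C9, and C8 carries the methylene link to the methoxyphenyl ring. The step drawn here, read from left to right, is a Diels-Alder reaction of a triazine or pyridazine with an alkyne in which dinitrogen leaves in the same kinetic step. From the saddle point the path followed at this level leads down to the aromatic ring and dinitrogen and passes the bicyclic adduct's geometry without stopping at a minimum.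

Two questions stay open for this one saddle point. How high is the barrier once the kind of energy is named, and from which starting point is it counted? Energies are given in electronic energy at ωB97M-V/def2-TZVP//B3LYP-D3(BJ)/def2-SVP in the gas phase and a barrier is counted from the separated molecules, unless something else is named. The calculation assigns the saddle point a 21.5 kcal/mol barrier in electronic energy above the separated molecules at ωB97M-V/def2-TZVP//B3LYP-D3(BJ)/def2-SVP in the gas phase.

The bare electronic energy opens a series of kinds of energy. The zero-point term enters next and yields a 22.3 kcal/mol barrier in electronic energy with zero-point energy above the separated molecules at ωB97M-V/def2-TZVP//B3LYP-D3(BJ)/def2-SVP in the gas phase. Enthalpy is the following kind, with a 21.7 kcal/mol barrier in enthalpy above the separated molecules at ωB97M-V/def2-TZVP//B3LYP-D3(BJ)/def2-SVP in the gas phase. Free energy then brings a 36.2 kcal/mol barrier in free energy (harmonic, 1 atm) above the separated molecules at ωB97M-V/def2-TZVP//B3LYP-D3(BJ)/def2-SVP in the gas phase. For the method that supplied the geometry, at B3LYP-D3(BJ)/def2-SVP in the gas phase, free energy (harmonic, 1 atm) in place of electronic energy raises the barrier, counted from the separated molecules, by 14.7 kcal/mol. One variant changes the treatment of the low modes and gives a 36.6 kcal/mol barrier in free energy (low modes after Grimme, 1 atm) above the separated molecules at ωB97M-V/def2-TZVP//B3LYP-D3(BJ)/def2-SVP in the gas phase. The standard state of a free energy names the reference pressure or concentration assigned to each species, and for a dissolved species that reference is a concentration. On the concentration reference, the two treatments give a 34.3 kcal/mol barrier in free energy (harmonic, 1 M) above the separated molecules at ωB97M-V/def2-TZVP//B3LYP-D3(BJ)/def2-SVP in the gas phase and a 34.7 kcal/mol barrier in free energy (low modes after Grimme, 1 M) above the separated molecules at ωB97M-V/def2-TZVP//B3LYP-D3(BJ)/def2-SVP in the gas phase.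

Each count so far begins at the separated molecules. The two partners also form a complex, and this minimum at the reactant end of the path offers a second starting point. From this minimum the saddle point carries a 30.2 kcal/mol barrier in electronic energy above the complex of the two partners at ωB97M-V/def2-TZVP//B3LYP-D3(BJ)/def2-SVP in the gas phase. The free-energy counterpart from the same start is a 33.3 kcal/mol barrier in free energy (harmonic, 1 atm) above the complex of the two partners at ωB97M-V/def2-TZVP//B3LYP-D3(BJ)/def2-SVP in the gas phase. How far apart do the two zeros lie? Counted from the complex of the two partners the barrier in electronic energy at B3LYP-D3(BJ)/def2-SVP in the gas phase is 10.8 kcal/mol higher than counted from the separated molecules. The depth of the complex is no sharp number here: in a double-zeta basis close partners borrow each other's basis functions, and that lowers both the complex and the transition state by a few kcal/mol against the separated molecules.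

What remains is where the step leads. The step has a reaction energy of -97.3 kcal/mol in electronic energy between the minima at the two ends of the path at ωB97M-V/def2-TZVP//B3LYP-D3(BJ)/def2-SVP in the gas phase. The path also shows a reaction energy of -95.4 kcal/mol in electronic energy between the minima at the two ends of the path at B3LYP-D3(BJ)/def2-SVP in the gas phase.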